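Before anything is computed, what do the drawings show? In `C[C:8](=O)[O:4]/[CH:6]=[CH:3]\[C:5](=[O:9])c1ccccn1` and `C[C:8](=O)[O:4]/[CH:6]=[CH:3]\[C:5](=[O:9])C(C)(C)C` an acetyl group sits on O4, at one end of the chain O4, C6, C3, C5, O9. C5 holds the carbonyl oxygen O9 and the group that varies: a 2-pyridyl ring in the one member, a tert-butyl group in the other.

What must change? The acetyl carbon C8 moves from O4 to O9: O9-C8 forms and O4-C8 breaks. Along the chain, O9-C5 drops to a single bond, C5-C3 rises to a double bond, C3-C6 drops to a single bond and C6-O4 rises to a double bond. The varied group therefore sits on an atom of the chain, directly next to O9, the atom that receives the acetyl group.

What do the structures lead one to expect for the barrier? The forecaster reasoned that the chain from O4 to O9 would carry negative charge at the transition state, while the acetyl group would carry positive charge. The forecaster expected the 2-pyridyl ring to pull that charge toward its nitrogen, and it judged that the flat ring would take up little room. The forecaster argued that the tert-butyl group would have no conjugation to accept the charge, and it thought the group would hem in the incoming acetyl group. The forecaster concluded that the 2-pyridyl member should have the lower barrier, and it guessed a gap between the two.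

Energies are given in electronic energy at ωB97M-V/def2-TZVP//B3LYP-D3(BJ)/def2-SVP in the gas phase, unless something else is named, and a barrier is counted from the reactant at its lowest located minimum. The blind forecast that the 2-pyridyl member would have the lower barrier does not hold: the barrier in electronic energy above the reactant at its lowest located minimum at ωB97M-V/def2-TZVP//B3LYP-D3(BJ)/def2-SVP in the gas phase for the tert-butyl member, 16.0 kcal/mol, is lower than that for the 2-pyridyl member, 17.4 kcal/mol. On the size of the gap, the blind forecast of 3.0 kcal/mol for the gap by which the 2-pyridyl member would lie below the other, both barriers taken in electronic energy above the reactant at its lowest located minimum at ωB97M-V/def2-TZVP//B3LYP-D3(BJ)/def2-SVP in the gas phase, came out 4.4 kcal/mol too large.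

What is the difference itself? The barrier in electronic energy above the reactant at its lowest located minimum at ωB97M-V/def2-TZVP//B3LYP-D3(BJ)/def2-SVP in the gas phase of the tert-butyl member lies 1.4 kcal/mol below that of the 2-pyridyl member.

One number says nothing about the structure of the saddle points, and that has to be known next. The bond orders are of Wiberg's kind, in the IAO basis and the charges are IAO charges, at B3LYP-D3(BJ)/def2-SVP. Where does each transition state stand along the step? The transition state is central in both members.

The group on C5 stands next to O9. The bonds to ask about are then O9-C8 and O4-C8, along with the charges on O9, O4 and C8 and the evenness of the change. On all of these, the two members are about the same in the mean share of their change in bond order that the two forming and breaking bonds have made, the charge on O9, the charge on O4, the charge on C8 and the synchronicity, all at the transition state.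

Where does the step end, once the acetyl group sits on O9? The reaction energy in electronic energy between the separate, relaxed molecules of the two sides at ωB97M-V/def2-TZVP//B3LYP-D3(BJ)/def2-SVP in the gas phase for the 2-pyridyl member, 3.1 kcal/mol, is higher than that for the tert-butyl member, 1.2 kcal/mol.

And the barriers from the method that produced the geometries? The barrier in electronic energy above the reactant at its lowest located minimum at B3LYP-D3(BJ)/def2-SVP in the gas phase for the tert-butyl member, 13.2 kcal/mol, is lower than that for the 2-pyridyl member, 14.4 kcal/mol.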